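Let us put the step on the board: `c1ccc(-[c:6]2[cH:4][cH:8]o[cH:5]2)cc1.FC(F)[CH:7]=[O:3]>>FC(F)[C@H:7]1[C@@H:8]2O[C@@H:5]([C:6](c3ccccc3)=[CH:4]2)[O:3]1`. We start with what sits on the reacting atoms. In the furan ring, C5 and C8 each carry a hydrogen and each is bonded to the ring oxygen. The phenyl group stands on C6, next to C5, and C4, with a hydrogen of its own, lies between C6 and C8. On the aldehyde, C7 carries a hydrogen and the difluoromethyl group, and O3 is the carbonyl oxygen.

The step drawn here, read from left to right, is a hetero-Diels-Alder reaction of a diene with a heterodienophile.

Two bonds form, C8-C7 and C5-O3. C7-O3 drops to a single bond, C8-C4 and C6-C5 each drop to a single bond, and C4-C6 rises to a double bond. In the product the former ring oxygen still joins C5 and C8.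

The saddle point and the minima on both sides were optimised at B3LYP-D3(BJ)/def2-SVP, and every other level we use is a single point on those geometries. At the saddle point the reacting atoms form a ring of six atoms, and the arrangement is endo. How high is the barrier at each level? How far does the number differ from one level to another on these same structures? And which sign does the reaction energy take at each level?

The level is B3LYP-D3(BJ)/def2-SVP in the gas phase, the energies are given in electronic energy and a barrier is counted from the separated molecules, unless something else is named.

We take the five other levels one at a time, the shifts before the barriers themselves. For the first level on our list, from B3LYP-D3(BJ)/def2-SVP to B3LYP/6-31G(d)//B3LYP-D3(BJ)/def2-SVP the barrier, counted from the separated molecules, rises by 5.3 kcal/mol; both barriers are in electronic energy in the gas phase. For the second, from B3LYP-D3(BJ)/def2-SVP to B3LYP-D3(BJ)/def2-TZVP//B3LYP-D3(BJ)/def2-SVP the barrier, counted from the separated molecules, rises by 3.9 kcal/mol; both barriers are in electronic energy in the gas phase. For the third, from B3LYP-D3(BJ)/def2-SVP to M06-2X/def2-TZVP//B3LYP-D3(BJ)/def2-SVP the barrier, counted from the separated molecules, rises by 2.9 kcal/mol; both barriers are in electronic energy in the gas phase. For the fourth, from B3LYP-D3(BJ)/def2-SVP to PBE0-D3(BJ)/def2-SVP//B3LYP-D3(BJ)/def2-SVP the barrier, counted from the separated molecules, falls by 3.8 kcal/mol; both barriers are in electronic energy in the gas phase. For the fifth, from B3LYP-D3(BJ)/def2-SVP to ωB97X-D/def2-TZVP//B3LYP-D3(BJ)/def2-SVP the barrier, counted from the separated molecules, rises by 4.7 kcal/mol; both barriers are in electronic energy in the gas phase.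

Now the barriers themselves, in the same order, with the level of the geometry in front. With the saddle point and the minima on both sides kept as optimised at B3LYP-D3(BJ)/def2-SVP, the barrier in electronic energy above the separated molecules in the gas phase comes to 13.8 kcal/mol at B3LYP-D3(BJ)/def2-SVP, 19.1 kcal/mol at B3LYP/6-31G(d), 17.7 kcal/mol at B3LYP-D3(BJ)/def2-TZVP, 16.7 kcal/mol at M06-2X/def2-TZVP, 10.0 kcal/mol at PBE0-D3(BJ)/def2-SVP and 18.5 kcal/mol at ωB97X-D/def2-TZVP.

The reaction energies come last, again in that order. We open with a reaction energy that comes to -3.2 kcal/mol between the separate, relaxed molecules of the two sides, in electronic energy at B3LYP-D3(BJ)/def2-SVP in the gas phase. The list goes on with a reaction energy that comes to 1.1 kcal/mol between the separate, relaxed molecules of the two sides, in electronic energy at B3LYP/6-31G(d)//B3LYP-D3(BJ)/def2-SVP in the gas phase. Then comes a reaction energy that comes to 1.6 kcal/mol between the separate, relaxed molecules of the two sides, in electronic energy at B3LYP-D3(BJ)/def2-TZVP//B3LYP-D3(BJ)/def2-SVP in the gas phase. Next on the board stands a reaction energy that comes to -5.5 kcal/mol between the separate, relaxed molecules of the two sides, in electronic energy at M06-2X/def2-TZVP//B3LYP-D3(BJ)/def2-SVP in the gas phase. After that we write down a reaction energy that comes to -11.2 kcal/mol between the separate, relaxed molecules of the two sides, in electronic energy at PBE0-D3(BJ)/def2-SVP//B3LYP-D3(BJ)/def2-SVP in the gas phase. The board closes with a reaction energy that comes to -3.2 kcal/mol between the separate, relaxed molecules of the two sides, in electronic energy at ωB97X-D/def2-TZVP//B3LYP-D3(BJ)/def2-SVP in the gas phase.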